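Which bonds are made and which are lost in `C1CC1[N+:2](=[CH2:7])[O-:4].O=C1OC[CH:3]=[CH:9]1>>O=C1OC[C@H:3]2[CH2:7][N:2](C3CC3)[O:4][C@@H:9]12`, and what stands at the reacting atoms? As drawn, from left to right, this step is a 1,3-dipolar cycloaddition of a nitrone to an alkene. C7-C3 and O4-C9 are the two new bonds of the product side, and no bond breaks as drawn. The reactant side holds two molecules. The nitrone `[CH2:7]=[N+:2]([O-:4])C1CC1` has C7, a methylene end, double-bonded to N2, which bears the formal positive charge and a cyclopropyl group; O4 is bonded to N2 alone and bears the formal negative charge. The alkene `O=C1[CH:9]=[CH:3]CO1` is a five-membered lactone whose ring double bond is C3-C9. C9 carries one hydrogen and is bonded to the carbonyl carbon of the lactone; C3 carries one hydrogen and is bonded to the ring methylene that bears the ring oxygen. The product side holds one molecule, `O=C1OC[C@H:3]2[CH2:7][N:2](C3CC3)[O:4][C@@H:9]12`. C7-N2 drops to a single bond, and C3-C9 drops to a single bond. C3, C7, N2, O4 and C9 make up a second five-membered ring, which shares C3 and C9 with the lactone. N2 and O4 carry no formal charge in the product. C3 and C9 each bear four different groups there. The energies are electronic, in the gas phase; reaction energies are differences between the separate, relaxed molecules of the two sides; only the level of the energy changes: the geometries are those of B3LYP-D3(BJ)/def2-SVP. This step's reaction energy is -27.8 kcal/mol at M06-2X/def2-TZVP and -30.3 kcal/mol at ωB97M-V/def2-TZVP; the shift is -2.5 kcal/mol. Over 482 counted steps of this class, the median shift is -1.6 kcal/mol, with eight of ten between -2.5 kcal/mol and -0.8 kcal/mol; this step, one of those counted, lies at the lower end of that span. On a further step of the class, the reaction energy at ωB97M-V/def2-TZVP is estimated as the one at M06-2X/def2-TZVP less 1.6 kcal/mol, allowing 0.9 kcal/mol, that span's farthest reach from its median; it is the shift's spread that the margin measures: how near either level comes to the true value is another matter. For this step the rule yields -27.8 kcal/mol less 1.6 kcal/mol, that is -29.4 kcal/mol, where ωB97M-V/def2-TZVP gives -30.3 kcal/mol; 0.9 kcal/mol apart, inside the margin.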